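The forecaster could see the drawn structures, the bonds that change, the level and the medium, and it could see no number of the calculation. The step as drawn is `Cl[C:6](=[CH2:1])[CH:3]=[O:4].CC(C)O[CH:9]=[C:8](C)C>>CC(C)O[C@@H:9]1[O:4][CH:3]=[C:6](Cl)[CH2:1][C:8]1(C)C`. The step drawn here, read from left to right, is a hetero-Diels-Alder reaction of a heterodiene with an alkene. Partner A is `[CH2:1]=[C:6](Cl)[CH:3]=[O:4]`, which bears C1, C3, O4 and C6, and partner B is `C[C:8](C)=[CH:9]OC(C)C`, which bears C8 and C9.

What does the drawing settle? C1-C8 and O4-C9 are the two new bonds, and they close a ring of six atoms: C1, C3, O4, C6, C8 and C9. The chlorine stays on C6, the two methyl groups stay on C8, and the isopropoxy group stays on C9. In the product C6-C3 rises to a double bond, while C1-C6, C3-O4 and C8-C9 each drop to a single bond.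

What could be reasoned from that alone? The forecaster reasoned that the chlorine and the carbonyl group would lower the acceptor orbital of partner A. It reasoned that the isopropoxy oxygen would raise the donor orbital of partner B. The forecaster expected C8 to act as the nucleophilic end and C1 as the electrophilic end, so the C1-C8 distance should be the shorter one at the transition state. The forecaster expected the O4-C9 distance to be the longer one. The forecaster reasoned that the two methyl groups on C8 would stretch the C1-C8 distance slightly. The forecaster judged the orbital match favourable, and it thought that the two methyl groups would raise the barrier somewhat. The forecaster concluded that a good pairing and bonds still far from formed should put the transition state early on the path.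

What form does the path take? The path has a single stage.

Where do the reacting atoms stand at the saddle point? The optimised structure has C1-C8 at 1.90 Å at the transition state. The forecast of 2.10 Å for C1-C8 turned out 0.20 Å too long. For scale, the calculation has C1-C8 at 1.55 Å at the product end of the path.

The oxygen end of the ring closure comes next, with O4-C9 at 2.63 Å at the transition state. The forecast of 2.60 Å for O4-C9 turned out 0.03 Å too short, which counts as a hit. The finished ring has O4-C9 at 1.44 Å at the product end of the path.

How much bonding is present in those contacts? By bond order is meant the Wiberg bond order in the IAO basis, by charge the IAO charge, at B3LYP-D3(BJ)/def2-SVP. The two new bonds carry a C1-C8 bond order of 0.56 at the transition state and an O4-C9 bond order of 0.13. Inside partner A, the old framework shows a C6-C3 bond order of 1.32, a C1-C6 bond order of 1.31 and a C3-O4 bond order of 1.55. Partner B has a C8-C9 bond order of 1.30.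

Where on the path does this structure lie? C1-C8 has made 57% of its change in bond order, and O4-C9 has made 14% of its change in bond order. On average the two forming bonds stand at 35% of their change in bond order. The optimised structure also comes with a synchronicity of 0.40 at the transition state. The blind forecast that the transition state would be early holds: the saddle point is early.

What remains is the price of reaching that point. The level is ωB97M-V/def2-TZVP//B3LYP-D3(BJ)/def2-SVP in the gas phase, the energies are given in electronic energy and a barrier is counted from the separated molecules, unless something else is named. Across the frontier orbitals of the two partners, the gap from the HOMO of partner B to the LUMO of partner A at B3LYP-D3(BJ)/def2-SVP, 3.3 eV, is smaller than the gap from the HOMO of partner A to the LUMO of partner B at B3LYP-D3(BJ)/def2-SVP, 8.6 eV. Bending each partner into its saddle-point shape has a cost, and the electronic distortion energy of partner B at B3LYP-D3(BJ)/def2-SVP in the gas phase, 15.2 kcal/mol, is smaller than that of partner A, 17.9 kcal/mol. Against that cost stands an electronic interaction energy of -26.7 kcal/mol between the two distorted partners at the transition state at B3LYP-D3(BJ)/def2-SVP in the gas phase. The 17.9 kcal/mol of electronic energy to distort partner A, the 15.2 kcal/mol of electronic energy to distort partner B and the electronic interaction energy of -26.7 kcal/mol between them add up to the barrier of 6.4 kcal/mol in electronic energy above the separated molecules at B3LYP-D3(BJ)/def2-SVP in the gas phase. Over the whole step the calculation has a reaction energy of -37.9 kcal/mol at ωB97M-V/def2-TZVP//B3LYP-D3(BJ)/def2-SVP in the gas phase, in electronic energy, between the separate, relaxed molecules of the two sides.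

For the main figure the calculation arrives at a 13.3 kcal/mol barrier at ωB97M-V/def2-TZVP//B3LYP-D3(BJ)/def2-SVP in the gas phase, in electronic energy, above the separated molecules. The blind forecast of 16.0 kcal/mol for the barrier in electronic energy above the separated molecules at ωB97M-V/def2-TZVP//B3LYP-D3(BJ)/def2-SVP in the gas phase turned out 2.7 kcal/mol too high.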